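`[CH:6]#[N+:8][CH2-:7].c1ccc(CC[C:1]#[CH:3])cc1>>c1ccc(CC[C:1]2=[CH:3][CH2:7][N:8]=[CH:6]2)cc1`

`[CH:6]#[N+:8][CH2-:7].CC(C)(C)C[C:1]#[CH:3]>>CC(C)(C)C[C:1]1=[CH:3][CH2:7][N:8]=[CH:6]1`

Read from left to right, both reactions drawn here are of one class: each is a 1,3-dipolar cycloaddition of a nitrile ylide to an alkyne.

The benzyl member and the tert-butyl member share the same nitrile ylide, `[CH:6]#[N+:8][CH2-:7]`, and each takes a terminal alkyne as its partner. In the ylide, C6 carries one hydrogen and is triply bound to N8, which bears the positive formal charge; N8 is singly bound to C7, a methylene carbon with the negative formal charge. In each alkyne, C3 is the terminal carbon with its hydrogen, and C1 is the internal carbon, joined to a methylene of the side chain. Two bonds form in both members: C6-C1 and C7-C3. No bond breaks. C1-C3, a triple bond in the alkyne, stands as a double bond in the product, and so does C6-N8, a triple bond in the ylide. The alkyne of the benzyl member is `[CH:3]#[C:1]CCc1ccccc1`, and that of the tert-butyl member is `[CH:3]#[C:1]CC(C)(C)C`. The one changed group hangs on the side-chain methylene: a benzyl group in the benzyl member, a tert-butyl group in the tert-butyl member. That methylene separates the group from C1. Each product, `[CH:6]1=[N:8][CH2:7][CH:3]=[C:1]1CCc1ccccc1` for the benzyl member and `CC(C)(C)C[C:1]1=[CH:3][CH2:7][N:8]=[CH:6]1` for the tert-butyl member, is a five-membered ring with one nitrogen atom. The ring runs through C1, C3, C7, N8 and C6, with the side chain on C1, and it holds one carbon-carbon and one carbon-nitrogen double bond.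

Either member's barrier starts from the separated molecules; one set of geometries, from B3LYP-D3(BJ)/def2-SVP, serves both kinds of energy, and the harmonic frequencies come from there too; the level B3LYP-D3(BJ)/def2-SVP and the gas phase apply to every barrier here; a gap is called only where it is larger than 1.0 kcal/mol; for the free energies every molecule counts as an ideal gas at 1 atm and 298.15 K; the free energy, unlike the electronic energy, counts that two separate molecules give up free motion to reach one saddle point.

The benzyl member's barrier stands at 5.4 kcal/mol and the tert-butyl member's at 7.7 kcal/mol in electronic energy: the benzyl member has the lower barrier, by 2.3 kcal/mol.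

In free energy, the benzyl member has a barrier of 18.8 kcal/mol and the tert-butyl member one of 19.9 kcal/mol; the gap is 1.1 kcal/mol, and the lower barrier is the benzyl member's.

From electronic energy to free energy the benzyl member's barrier moves by +13.4 kcal/mol and the tert-butyl member's by +12.2 kcal/mol: the gap (the tert-butyl member's barrier less the benzyl member's) goes from +2.3 kcal/mol to +1.1 kcal/mol and so moves by 1.2 kcal/mol.

Across 164 counted pairs of 191 reactions in this class, a gap moves by 0.5 kcal/mol in the median where a barrier moves by 12.4 kcal/mol (sizes alone), and by 1.1 kcal/mol or less in eight pairs of ten; of the 113 pairs whose gap is called in electronic energy, the order in free energy is the same in 100, the reverse in 1 and too close to call in 12; this pair is one of those counted.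

Turning to a further pair of the class, take the gap in electronic energy as the estimate of the gap in free energy, usually to within 1.1 kcal/mol; the barriers themselves move at least twice as far: 12.4 kcal/mol in the median against 0.5 kcal/mol; none of these numbers says how accurate the harmonic treatment is.

This pair's gap moves by 1.2 kcal/mol, beyond the allowance of 1.1 kcal/mol; the order of the two holds, with the benzyl member the lower in electronic energy as in free energy.

How often such an estimate holds was counted on some computed cases of the class; for further cases it may hold less often.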